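Let us start with what hangs on each reacting atom in `[F:3][C:4][F:7].CC(C)[C:2]#[C:6]c1ccccc1>>CC(C)[C:2]1=[C:6](c2ccccc2)[C@:4]1([F:3])[F:7]`. On the left, C4 carries only its two fluorines, F3 and F7. C2 carries an isopropyl group, C6 carries a phenyl ring, and a triple bond joins C2 to C6. The step drawn here, read from left to right, is an addition of a singlet carbene to an alkyne (a cyclopropene forms). Two bonds must form, C4-C2 and C4-C6. The link between C2 and C6 is drawn triple on the left and double on the right. The molecule on the right holds a three-membered ring.

Now let us think as the forecaster did, from the structures alone. From these drawings one would expect a true barrier. The forecaster reasoned that lone pairs on F3 and F7 would donate into the empty p orbital on C4 and leave the carbene less reactive. It reasoned that an alkyne would also be a poorer partner than an alkene. The forecaster expected the electrophilic carbene to engage C2 first because C2 would be the less encumbered and more electron-rich end. It expected C4-C6 to form somewhat behind C4-C2. The forecaster judged that the stabilised carbene would give an early transition state with both forming bonds still long. It expected the path to run in a single stage with no intermediate.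

We need two conventions on the board before we walk the path. Barriers are counted from the complex of the two partners; unless something else is named they are given in electronic energy, in the gas phase, at B3LYP-D3(BJ)/def2-SVP. The bond orders are of Wiberg's kind, in the IAO basis.

Where does the transition state lie? The transition state comes at 30% of the stretch of the path in which the bonds change. We look there at the distances from C4 to C2 and C6: 30% into the stretch of the path in which the bonds change, the electronic energy at B3LYP-D3(BJ)/def2-SVP in the gas phase stands at 4.6 kcal/mol above the complex of the two partners; C4-C2 is 2.07 Å long (bond order 0.33), C4-C6 is 2.51 Å long (0.23).

How high is the climb? The calculation finds a barrier in electronic energy above the complex of the two partners at ωB97M-V/def2-TZVP//B3LYP-D3(BJ)/def2-SVP in the gas phase that comes to 8.1 kcal/mol. The path itself carries a barrier in electronic energy above the complex of the two partners at B3LYP-D3(BJ)/def2-SVP in the gas phase that comes to 4.6 kcal/mol. The blind forecast of 12.0 kcal/mol for the barrier in electronic energy above the complex of the two partners at B3LYP-D3(BJ)/def2-SVP in the gas phase came out 7.4 kcal/mol too high.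

As to the placing of the saddle point, the blind forecast that the transition state would be early holds: the two forming bonds have made 26% of their change in bond order at the transition state, on average: by that measure (under 40% early, over 60% late) it is early; where it lies on the way, in per cent of the stretch, is another measure. The blind forecast that the path would run in one stage holds: the path has a single stage.

Which of the two bonds to C4 moves first? The forecast that C4-C2 would change before C4-C6 along the path holds: along the path C4-C2 changes before C4-C6. Bond by bond, C4-C2 is half changed at 40% of the stretch of the path in which the bonds change, and C4-C6 is half changed at 61% of that stretch.

Then we return to C4-C2 and C4-C6: 99% into the stretch of the path in which the bonds change, the electronic energy at B3LYP-D3(BJ)/def2-SVP in the gas phase stands at 32.7 kcal/mol below the complex of the two partners; C4-C2 is 1.43 Å long (bond order 1.03), C4-C6 is 1.54 Å long (0.89). The point at 99% of that stretch is not the path's end: its energy stands 18.8 kcal/mol above the minimum at the product end of the path. The step as a whole shows a -51.5 kcal/mol reaction energy in electronic energy between the minima at the two ends of the path at B3LYP-D3(BJ)/def2-SVP in the gas phase.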